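Two small amides meet in this step. The first, `O=[CH:2][NH:5]O`, is a formyl group on a nitrogen that also carries a hydroxyl group and one hydrogen. The second, `N[CH:7]=[O:3]`, is a formyl group on an amino group. The product, `N[C@H:7]([O:3][CH:2]=O)[NH:5]O`, is one molecule with a saturated carbon at its centre; that carbon bears the amino group, a hydrogen, the hydroxylated nitrogen and an oxygen that now belongs to a formate ester.

Reading forward from the drawings, N5 is the hydroxylated nitrogen and C2 the formyl carbon attached to it. C7 is the carbonyl carbon of the second amide and O3 its carbonyl oxygen. The amide link N5-C2 breaks. N5-C7 forms and C2-O3 forms. C7-O3 drops to a single bond. The formyl group thus leaves nitrogen for oxygen while the nitrogen adds to the carbonyl carbon, and the four labelled atoms close a ring of four atoms at the transition state.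

From which arrangement does the path start? In the calculation at the reactant end of the path the two partners lie side by side in one complex.

How is the charge spread over the four ring atoms at the three places of the path?

Atom by atom, the IAO charge, at B3LYP-D3(BJ)/def2-SVP, in e at the reactant end of the path, then at the transition state, then at the product end: C7 0.32, 0.33, 0.25; O3 -0.48, -0.49, -0.35; C2 0.27, 0.35, 0.42; N5 -0.15, -0.14, -0.24.

On the ascent, no labelled atom's charge moves by as much as 0.10 e on the way to the transition state. As for the place on the path where the atoms change, most of the shift in charge on the labelled atoms comes after the transition state. The four atoms concerned are the two carbonyl carbons C2 and C7, the carbonyl oxygen O3 next to C7, and the nitrogen N5 next to its hydroxyl group.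

The bonds come next. How far has each of the four come at the saddle point?

In the order reactant end of the path, transition state, product end, the bonds that change have these Wiberg orders (IAO basis, at B3LYP-D3(BJ)/def2-SVP): N5-C7 0.00, 0.44, 1.02; C2-O3 0.00, 0.51, 1.18; N5-C2 1.29, 0.79, 0.00; C7-O3 1.66, 1.18, 0.80.

How evenly are these changes shared out at the saddle point? By the computed measure, the synchronicity at the transition state is 0.96: it is counted only over the bonds that form or break (N5-C7, C2-O3 and N5-C2), not over those that only change their order, and 1 would mean that all of them have gone through the same share of their change in bond order. Which motion carries the system over the top? The frequency analysis shows that the transition state has a single imaginary frequency of 482i cm-1; of the stretching of the three forming and breaking bonds in that mode N5-C7 makes up the largest share, 60%. That bond joins the hydroxylated nitrogen to the former carbonyl carbon, the atom that becomes the saturated centre of the product.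

What remains is the height of the saddle point. For this exchange through the ring of four atoms the calculation finds a 34.7 kcal/mol barrier in electronic energy above the separated molecules at ωB97M-V/def2-TZVP//B3LYP-D3(BJ)/def2-SVP in the gas phase.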